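The ring of six reacting atoms at the saddle point of `[H]/[N:3]=[CH:4]\CN.[OH:2][CH2:9][CH3:8]>>[O:2]=[CH2:9].NC[CH:4]([NH2:3])[CH3:8]` holds N3, C4, C8, C9, O2 and H2. Two bonds form in it, C8-C4 and H2-N3, and two break, C9-C8 and O2-H2. C9-O2 rises to a double bond, and C4-N3 drops to a single bond. One product is `[CH2:9]=[O:2]`, built from O2 and C9. The other is `[CH3:8][CH:4]([NH2:3])CN`, in which C4 carries C8 as a methyl group, N3 with the former H2 on it as an amino group, and the aminomethyl group that it had in `[H]/N=C\CN`.

The saddle point and the minima on both sides were optimised at B3LYP-D3(BJ)/def2-SVP, and every other level named here is a single point on those geometries. The discussion concerns this one saddle point. How high above the separated molecules does it stand at each level? How many kilocalories separate the levels? And what energy lies between the two sides of the reaction?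

What follows is electronic energy at B3LYP-D3(BJ)/def2-SVP in the gas phase wherever nothing else is named, with each barrier counted from the separated molecules. The step has a barrier of 55.3 kcal/mol in electronic energy above the separated molecules at B3LYP-D3(BJ)/def2-SVP in the gas phase. A first single point gives a barrier of 61.8 kcal/mol in electronic energy above the separated molecules at B3LYP/def2-SVP//B3LYP-D3(BJ)/def2-SVP in the gas phase. The second single point comes to a barrier of 65.8 kcal/mol in electronic energy above the separated molecules at ωB97M-V/def2-TZVP//B3LYP-D3(BJ)/def2-SVP in the gas phase.

Now the two sides of the reaction. The geometry's own level gives a -2.2 kcal/mol reaction energy in electronic energy between the separate, relaxed molecules of the two sides at B3LYP-D3(BJ)/def2-SVP in the gas phase. The first single point gives a -0.9 kcal/mol reaction energy in electronic energy between the separate, relaxed molecules of the two sides at B3LYP/def2-SVP//B3LYP-D3(BJ)/def2-SVP in the gas phase. The second has a -1.7 kcal/mol reaction energy in electronic energy between the separate, relaxed molecules of the two sides at ωB97M-V/def2-TZVP//B3LYP-D3(BJ)/def2-SVP in the gas phase.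

There remain the shifts of the barrier against the geometry's own level, taken in the same order. Going from B3LYP-D3(BJ)/def2-SVP to B3LYP/def2-SVP//B3LYP-D3(BJ)/def2-SVP, in electronic energy in the gas phase, raises the barrier, counted from the separated molecules, by 6.5 kcal/mol. For the second single point, going from B3LYP-D3(BJ)/def2-SVP to ωB97M-V/def2-TZVP//B3LYP-D3(BJ)/def2-SVP, in electronic energy in the gas phase, raises the barrier, counted from the separated molecules, by 10.5 kcal/mol.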